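What can be trusted before any energy is mentioned? The drawing: `CC(=O)[CH:1]=[N+:5]=[N-:6].CCS[CH:9]=[CH2:8]>>CCS[C@H:9]1[N:6]=[N:5][C@@H:1](C(C)=O)[CH2:8]1`. C1 bears the acetyl group and one hydrogen, and it is bonded to N5, which is bonded to the end atom N6. C9 bears the ethylthio group through its sulfur, and C8 beside it is a methylene end. The step drawn here, read from left to right, is a 1,3-dipolar cycloaddition of a diazo compound to an alkene. Two bonds form, C1-C8 and N6-C9. C8-C9 drops to a single bond, and C1-N5 drops to a single bond. The product is a ring of five atoms, with the acetyl group on C1 and the ethylthio group on C9.

What should that cost? The forecaster reasoned that the acetyl group would lower the frontier orbitals of the dipole. It reasoned that the ethylthio group would raise the occupied orbital of the alkene. The forecaster expected the main orbital match to run from that occupied orbital into the empty orbital of the dipole. It argued that the sulfur substituent should ease the barrier to a limited degree because an orbital gap would remain.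

And what should the step release? The forecaster thought that two pi bonds would be traded for two sigma bonds in a new five-membered ring. It expected that trade to release energy, and it expected the lost conjugation between the acetyl and diazo groups to temper the release.

Before a number can mean anything, its terms must be fixed: here the level is ωB97M-V/def2-TZVP//B3LYP-D3(BJ)/def2-SVP in the gas phase, energies are told in electronic energy and a barrier is measured from the separated molecules, save where something else is named. How high, then, is the saddle point? The calculation gives a barrier of 18.0 kcal/mol at ωB97M-V/def2-TZVP//B3LYP-D3(BJ)/def2-SVP in the gas phase, in electronic energy, above the separated molecules. The blind forecast of 19.0 kcal/mol for the barrier in electronic energy above the separated molecules at ωB97M-V/def2-TZVP//B3LYP-D3(BJ)/def2-SVP in the gas phase lies 1.0 kcal/mol over the calculated value and counts as a hit.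

Is that count the whole answer? The two partners form a complex at the reactant end of the path, and that minimum is a starting point of its own. The same saddle point then stands at a barrier of 22.5 kcal/mol at ωB97M-V/def2-TZVP//B3LYP-D3(BJ)/def2-SVP in the gas phase, in electronic energy, above the complex of the two partners. How far apart do the two starting points lie at the level of the geometries? Counted from the complex of the two partners the barrier in electronic energy at B3LYP-D3(BJ)/def2-SVP in the gas phase is 6.9 kcal/mol higher than counted from the separated molecules. One caution: in a basis of this size each partner borrows the other's basis functions once the two are close, which lowers the complex and the transition state by a few kcal/mol against the separated molecules (basis-set superposition).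

What happens to the barrier when the method alone changes? Keeping the structures of the saddle point and of the minima on both sides as B3LYP-D3(BJ)/def2-SVP gave them, the barrier in electronic energy above the separated molecules in the gas phase is 13.2 kcal/mol at B3LYP-D3(BJ)/def2-SVP, 16.8 kcal/mol at B3LYP-D3(BJ)/def2-TZVP, 17.8 kcal/mol at ωB97X-D/6-311+G(d,p), 20.3 kcal/mol at ωB97X-D/def2-TZVP and 18.0 kcal/mol at ωB97M-V/def2-TZVP. And measured against the level of the geometries? Within the same functional, with B3LYP-D3(BJ)/def2-SVP as the reference, B3LYP-D3(BJ)/def2-TZVP//B3LYP-D3(BJ)/def2-SVP gives a barrier, counted from the separated molecules, that is 3.6 kcal/mol higher, in electronic energy in the gas phase. For the other functional, with B3LYP-D3(BJ)/def2-SVP as the reference, ωB97X-D/6-311+G(d,p)//B3LYP-D3(BJ)/def2-SVP gives a barrier, counted from the separated molecules, that is 4.6 kcal/mol higher, in electronic energy in the gas phase, and with B3LYP-D3(BJ)/def2-SVP as the reference, ωB97X-D/def2-TZVP//B3LYP-D3(BJ)/def2-SVP gives a barrier, counted from the separated molecules, that is 7.1 kcal/mol higher, in electronic energy in the gas phase.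

Does a continuum around the molecules change the count? The barrier, counted from the separated molecules, rises by 1.4 kcal/mol on the way from the gas phase into a conductor-like polarizable continuum model of toluene, at B3LYP-D3(BJ)/def2-SVP, in electronic energy, and the barrier, counted from the separated molecules, moves by 0.7 kcal/mol on the way from the gas phase into the SMD (solvation model based on density) continuum model of toluene, at B3LYP-D3(BJ)/def2-SVP, in electronic energy: the two values count as about the same. With the other solvent, the barrier, counted from the separated molecules, rises by 2.5 kcal/mol on the way from the gas phase into a conductor-like polarizable continuum model of acetonitrile, at B3LYP-D3(BJ)/def2-SVP, in electronic energy, and the barrier, counted from the separated molecules, rises by 1.5 kcal/mol on the way from the gas phase into the SMD (solvation model based on density) continuum model of acetonitrile, at B3LYP-D3(BJ)/def2-SVP, in electronic energy.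

Where does the step lead? The path ends at a -28.0 kcal/mol reaction energy at ωB97M-V/def2-TZVP//B3LYP-D3(BJ)/def2-SVP in the gas phase, in electronic energy, between the minima at the two ends of the path. The level of the geometries has a -20.1 kcal/mol reaction energy at B3LYP-D3(BJ)/def2-SVP in the gas phase, in electronic energy, between the minima at the two ends of the path. The separate molecules show a -32.8 kcal/mol reaction energy at ωB97M-V/def2-TZVP//B3LYP-D3(BJ)/def2-SVP in the gas phase, in electronic energy, between the separate, relaxed molecules of the two sides. The blind forecast of -30.0 kcal/mol for the reaction energy in electronic energy between the separate, relaxed molecules of the two sides at ωB97M-V/def2-TZVP//B3LYP-D3(BJ)/def2-SVP in the gas phase lies 2.8 kcal/mol over the calculated value.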